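`C[BH-:1](C)[N+:7](Cc1ccccc1)=[CH2:5]>>C[B:1](C)[N:7](Cc1ccccc1)[CH3:5]`

`C[BH-:1](C)[N+:7](c1cccc(Cl)c1)=[CH2:5]>>C[B:1](C)[N:7](c1cccc(Cl)c1)[CH3:5]`

Each of the two reactions drawn here, read from left to right, is a hydride shift from boron to carbon in the Lewis adduct of a borane and an imine.

A single group separates the two structures: N7 carries a benzyl group in the benzyl member and a 3-chlorophenyl group in the 3-chlorophenyl member. Everything else in the drawings is common to both. Each reactant bears two formal charges, the negative one on B1 and the positive one on N7. B1 holds two methyl groups and H1 and is bonded to N7, and N7 is doubly bonded to C5, a methylene carbon. In the benzyl member a methylene carbon links N7 to an unsubstituted phenyl ring; in the 3-chlorophenyl member a ring carbon is bonded directly to N7, and the chlorine stands meta to that carbon. In both reactions H1-C5 forms and B1-H1 breaks in the same step, and C5-N7 drops to a single bond. The varied group sits on N7, which is an end of C5-N7 and the neighbour of both B1 and C5; N7 is an end of neither the forming nor the breaking bond. The products carry no formal charges: B1 has three bonds, to its two methyl groups and to N7, and C5 is now a methyl group on N7, which also still bears the varied group.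

Either member's barrier starts from the reactant at its lowest located minimum; the level B3LYP-D3(BJ)/def2-SVP and the gas phase apply to every barrier here; no structure is optimised anew for the other kind of energy: geometries and harmonic frequencies are those of B3LYP-D3(BJ)/def2-SVP; which barrier is the lower is said only for gaps over 1.0 kcal/mol; to get the zero-point-corrected energy, the harmonic vibrations' zero-point energy is added to the electronic energy.

In electronic energy one finds a barrier of 28.5 kcal/mol for the benzyl member and of 24.6 kcal/mol for the 3-chlorophenyl member; between the two lies a gap of 3.9 kcal/mol, the 3-chlorophenyl member being the lower.

In the zero-point-corrected energy, the benzyl member has a barrier of 27.0 kcal/mol and the 3-chlorophenyl member one of 22.9 kcal/mol: the 3-chlorophenyl member has the lower barrier, by 4.1 kcal/mol.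

The change from electronic energy to the zero-point-corrected energy moves the benzyl member's barrier by -1.5 kcal/mol and the 3-chlorophenyl member's by -1.7 kcal/mol; the gap, the 3-chlorophenyl member's barrier less the benzyl member's, goes from -3.9 kcal/mol to -4.1 kcal/mol: a move of 0.2 kcal/mol.

With 115 pairs of 80 reactions of this class counted, by size, the median move is 1.3 kcal/mol for a barrier and 0.3 kcal/mol for a gap, and eight gaps of ten move by 0.4 kcal/mol or less; among the 75 pairs with a called gap in electronic energy the order is the same in the zero-point-corrected energy for 72, the other way round for none and too close to call for 3; the count takes in this pair too.

With a further pair of the class in view, take the gap in electronic energy as the estimate of the gap in the zero-point-corrected energy, usually to within 0.4 kcal/mol; a single barrier is another matter: its median move, 1.3 kcal/mol, is at least twice the gap's, 0.3 kcal/mol; what is counted is what the change of the kind of energy does to a pair's gap, not the error of the harmonic treatment.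

Worked on this pair: a move of 0.2 kcal/mol, within the allowance of 0.4 kcal/mol; and the order stands: the lower barrier is the 3-chlorophenyl member's in electronic energy and in the zero-point-corrected energy.

How often such an estimate holds was counted on some computed cases of the class; for further cases it may hold less often.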